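Two bonds have to be made in `FC(F)[C:5]#[N+:1][N-:2]c1ccccc1.N#CC[N:3]=[CH2:6]>>N#CC[N:3]1[C:5](C(F)F)=[N:1][N:2](c2ccccc2)[CH2:6]1`: C5-N3 and N2-C6. Nothing has to be broken outright. N3-C6 drops to a single bond. C5-N1 is drawn triple on the left and double on the right. The step drawn here, read from left to right, is a 1,3-dipolar cycloaddition of a nitrile imine to an imine. Partner A is `FC(F)[C:5]#[N+:1][N-:2]c1ccccc1`, which bears N1, N2 and C5, and partner B is `[CH2:6]=[N:3]CC#N`, which bears N3 and C6.

Now the neighbours. C5 carries the difluoromethyl group. N2 carries the phenyl ring. N3 carries the cyanomethyl group, and C6 is a methylene end. The new ring holds five atoms: C5, N1, N2, C6 and N3.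

I have my questions. Does anything stop between the two partners and the ring? Which new bond moves first? I fix my yardstick for bonds now: bond orders are Wiberg bond orders in the IAO basis and charges are IAO charges, at B3LYP-D3(BJ)/def2-SVP. I take the path as a whole. The path runs in two stages through a single transition state, with no minimum between them. On the sequence, along the path C5-N3 changes before N2-C6.

Next I go to the saddle point. How far apart are the reacting atoms there? C5-N3 at the transition state, 2.12 Å, is shorter than N2-C6, 2.54 Å. The end of the path has a C5-N3 distance of 1.41 Å at the product end of the path and an N2-C6 distance of 1.46 Å. How far has each new bond come? C5-N3 has covered 24% of the way to its product bond order at the transition state, and N2-C6 has covered 15% of the way to its product bond order. On average the two forming bonds stand at 20% of their change in bond order. The calculation also has a synchronicity of 0.79 at the transition state. And the bonds already there? I note C5-N1 with a bond order of 2.02 at the transition state, N3-C6 with a bond order of 1.77 and N1-N2 with a bond order of 1.45. Where between the ends does this point lie? The transition state is early.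

Which partner gives electrons? The optimised structure carries a net charge of -0.01 e on partner A at the transition state and a net charge of 0.01 e on partner B at the transition state. I turn to the orbitals. The gap from the HOMO of partner A to the LUMO of partner B at B3LYP-D3(BJ)/def2-SVP, 5.3 eV, is smaller than the gap from the HOMO of partner B to the LUMO of partner A at B3LYP-D3(BJ)/def2-SVP, 5.8 eV.

What does it cost to bend each partner into shape? Now I need energies, and I settle the convention: unless something else is named, an energy here is an electronic energy at ωB97X-D/def2-SVP on geometries from B3LYP-D3(BJ)/def2-SVP in the gas phase and a barrier is counted from the complex of the two partners. The electronic distortion energy of partner A at B3LYP-D3(BJ)/def2-SVP in the gas phase, 11.2 kcal/mol, is larger than that of partner B, 2.5 kcal/mol. Against that cost stands an electronic interaction energy of -15.0 kcal/mol between the two distorted partners at the transition state at B3LYP-D3(BJ)/def2-SVP in the gas phase.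

How high is the step? The computed climb is a barrier of 9.3 kcal/mol in electronic energy above the complex of the two partners at ωB97X-D/def2-SVP//B3LYP-D3(BJ)/def2-SVP in the gas phase. Where does the step end? I finish with a reaction energy that comes to -62.7 kcal/mol in electronic energy between the minima at the two ends of the path at ωB97X-D/def2-SVP//B3LYP-D3(BJ)/def2-SVP in the gas phase. On the same geometries the more reliable ωB97M-V/def2-TZVP gives this step a reaction energy of -57.2 kcal/mol.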